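Look first at the reacting atoms in `COC(=O)[N:9]=[N+:1]=[N-:4].Clc1ccc([C:7]#[CH:2])cc1>>COC(=O)[n:9]1[n:1][n:4][cH:2][c:7]1-c1ccc(Cl)cc1`. On the azide, N9 carries the ester group, N1 stands in the middle, and N4 is the open end. On the alkyne, C7 carries the chloroaryl ring and C2 carries a single hydrogen. What must change? Two bonds form, N9-C7 and N4-C2. The ester group and the chloroaryl ring therefore end up on neighbouring atoms of the new ring.

As drawn, from left to right, this step is a 1,3-dipolar cycloaddition of an azide to an alkyne.

How high should the barrier be? The forecaster reasoned that the ester group should make this azide somewhat more reactive than a simple alkyl azide. It reasoned too that the alkyne would have to bend and that the azide would have to give up its linear geometry. It also expected an added cost from placing the ester group and the aryl ring on adjacent ring atoms.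

And what should you expect at the far end of the path? The forecaster reasoned that two pi bonds would be traded for two sigma bonds and that the new ring would add to the energy released. It expected the ester group to stabilize the azide, and it thought that this would trim the release somewhat compared with an alkyl azide.

Now you need energies. Here the level is ωB97M-V/def2-TZVP//B3LYP-D3(BJ)/def2-SVP in the gas phase, energies are told in electronic energy and a barrier is measured from the separated molecules, save where something else is named. The calculation finds a barrier of 21.0 kcal/mol at ωB97M-V/def2-TZVP//B3LYP-D3(BJ)/def2-SVP in the gas phase, in electronic energy, above the separated molecules. The blind forecast of 25.0 kcal/mol for the barrier in electronic energy above the separated molecules at ωB97M-V/def2-TZVP//B3LYP-D3(BJ)/def2-SVP in the gas phase turned out 4.0 kcal/mol too high.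

What happens when you keep the geometries and change the method? Keeping the structures of the saddle point and of the minima on both sides as B3LYP-D3(BJ)/def2-SVP gave them, the barrier in electronic energy above the separated molecules in the gas phase is 13.5 kcal/mol at B3LYP-D3(BJ)/def2-SVP, 19.9 kcal/mol at B3LYP/6-31G(d), 17.6 kcal/mol at PBE0-D3(BJ)/def2-TZVP, 18.4 kcal/mol at ωB97X-D/def2-SVP and 21.0 kcal/mol at ωB97M-V/def2-TZVP. How far does each method stand from the level that made the geometries? For the first comparison, from B3LYP-D3(BJ)/def2-SVP to B3LYP/6-31G(d)//B3LYP-D3(BJ)/def2-SVP the barrier, counted from the separated molecules, rises by 6.4 kcal/mol; both barriers are in electronic energy in the gas phase. Take the next one: from B3LYP-D3(BJ)/def2-SVP to PBE0-D3(BJ)/def2-TZVP//B3LYP-D3(BJ)/def2-SVP the barrier, counted from the separated molecules, rises by 4.1 kcal/mol; both barriers are in electronic energy in the gas phase. The remaining comparison runs the same way: from B3LYP-D3(BJ)/def2-SVP to ωB97X-D/def2-SVP//B3LYP-D3(BJ)/def2-SVP the barrier, counted from the separated molecules, rises by 4.9 kcal/mol; both barriers are in electronic energy in the gas phase.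

What about a surrounding medium? Going from the gas phase to a conductor-like polarizable continuum model of toluene at B3LYP-D3(BJ)/def2-SVP, in electronic energy, raises the barrier, counted from the separated molecules, by 1.1 kcal/mol. Switch the model, and going from the gas phase to the SMD (solvation model based on density) continuum model of toluene at B3LYP-D3(BJ)/def2-SVP, in electronic energy, moves the barrier, counted from the separated molecules, by 0.1 kcal/mol: the two values count as about the same. Now going from the gas phase to a conductor-like polarizable continuum model of acetonitrile at B3LYP-D3(BJ)/def2-SVP, in electronic energy, raises the barrier, counted from the separated molecules, by 1.8 kcal/mol. Switch the model once more, and going from the gas phase to the SMD (solvation model based on density) continuum model of acetonitrile at B3LYP-D3(BJ)/def2-SVP, in electronic energy, moves the barrier, counted from the separated molecules, by 0.8 kcal/mol: the two values count as about the same.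

Where does the step lead? The path closes with a -55.5 kcal/mol reaction energy at ωB97M-V/def2-TZVP//B3LYP-D3(BJ)/def2-SVP in the gas phase, in electronic energy, between the minima at the two ends of the path. The geometry's own method shows a -54.0 kcal/mol reaction energy at B3LYP-D3(BJ)/def2-SVP in the gas phase, in electronic energy, between the minima at the two ends of the path. The step also has a -63.0 kcal/mol reaction energy at ωB97M-V/def2-TZVP//B3LYP-D3(BJ)/def2-SVP in the gas phase, in electronic energy, between the separate, relaxed molecules of the two sides. The blind forecast of -50.0 kcal/mol for the reaction energy in electronic energy between the separate, relaxed molecules of the two sides at ωB97M-V/def2-TZVP//B3LYP-D3(BJ)/def2-SVP in the gas phase turned out 13.0 kcal/mol too high.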